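`C[CH:4]([C:9]#N)[CH:7](C)[NH2:2]`

Let me start with what is drawn. C4 carries a methyl group and the cyano group, whose carbon is C9. Its neighbour C7 carries a methyl group and the amino group, whose nitrogen is N2. The reaction as drawn is `C[CH:4]([C:9]#N)[CH:7](C)[NH2:2]>>C/[CH:4]=[CH:7]/C.N#[C:9][NH2:2]`. I read off the changes. N2-C9 forms. C4-C9 breaks. C7-N2 breaks. C7-C4 rises to a double bond. So the cyano group moves from carbon to nitrogen, and the reacting atoms C4, C7, N2 and C9 form a ring of four atoms at the transition state.

What would one expect from this alone? The forecaster reasoned that a four-center transfer would be electronically unfavorable. It expected a high barrier. The forecaster pictured the lone pair of N2 reaching toward C9 as the trigger. It expected C4-C9 to loosen as that contact developed. The departing cyano fragment would be stabilized, and C4 would push electron density toward C7. The forecaster thought C7-N2 would need the most reorganization. It reasoned that N2 would let go of C7 only once the new bond and the incipient double bond were well developed. So C4-C9 should change before C7-N2. The transition state should lie late and look like the products. The forecaster concluded that the lag of C7-N2 would give a path in two stages through one transition state.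

Now I walk the path. The level is B3LYP-D3(BJ)/def2-SVP in the gas phase and the energies are given in electronic energy, unless something else is named; a barrier is counted from the minimum at the reactant end of the path. By bond order is meant the Wiberg bond order in the IAO basis.

I take N2-C9, C4-C9 and C7-N2 at one point on the climb. 25% into the stretch of the path in which the bonds change, the electronic energy at B3LYP-D3(BJ)/def2-SVP in the gas phase stands at 48.4 kcal/mol above the minimum at the reactant end of the path; N2-C9 is 1.71 Å long (bond order 0.47), C4-C9 is 1.53 Å long (0.93), C7-N2 is 1.64 Å long (0.91).

Where does the transition state lie? The transition state comes at 52% of the stretch of the path in which the bonds change. The blind forecast that the transition state would be late does not hold: the three forming and breaking bonds have made 52% of their change in bond order at the transition state, on average: by that measure (under 40% early, over 60% late) it is central; where it lies on the way, in per cent of the stretch, is another measure.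

How high is that point? The calculation finds an 80.1 kcal/mol barrier in electronic energy above the minimum at the reactant end of the path at ωB97M-V/def2-TZVP//B3LYP-D3(BJ)/def2-SVP in the gas phase. Beside it stands a 71.3 kcal/mol barrier in electronic energy above the minimum at the reactant end of the path at B3LYP-D3(BJ)/def2-SVP in the gas phase. The blind forecast of 62.0 kcal/mol for the barrier in electronic energy above the minimum at the reactant end of the path at B3LYP-D3(BJ)/def2-SVP in the gas phase came out 9.3 kcal/mol too low.

Do the bonds change together or one after the other? The blind forecast that the path would run in two stages does not hold: along the path the bonds change in one stage. On the sequence, the forecast that C4-C9 would change before C7-N2 along the path does not hold: along the path C7-N2 changes before C4-C9. I commit to one further pair as well: along the path C4-C9 lags behind N2-C9.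

Next I go past the saddle point and read the same three bonds again. 75% into the stretch of the path in which the bonds change, the electronic energy at B3LYP-D3(BJ)/def2-SVP in the gas phase stands at 62.8 kcal/mol above the minimum at the reactant end of the path; N2-C9 is 1.42 Å long (bond order 1.02), C4-C9 is 1.89 Å long (0.40), C7-N2 is 2.36 Å long (0.12).

At 75% of that stretch the path is not yet at its end: the energy there lies 47.1 kcal/mol above the minimum at the product end of the path. The calculation gives a 15.7 kcal/mol reaction energy in electronic energy between the minima at the two ends of the path at B3LYP-D3(BJ)/def2-SVP in the gas phase.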